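`c1ccc([N-:6][N+:4]#[CH:9])cc1.C[C:2]#[C:8]CO`

The bonds we have to make run from C9 and N6 of `c1ccc([N-:6][N+:4]#[CH:9])cc1` to C2 and C8 of `C[C:2]#[C:8]CO`. Whichever way the atoms pair up, two bonds form, and no bond breaks outright. C9-N4 and C2-C8 are both drawn as triple bonds on the left of the board, and both end up inside a ring of five atoms. Let us look at what each reacting atom carries. C2 carries the methyl group, C8 carries the hydroxymethyl group, N6 carries the phenyl ring, and C9 carries a hydrogen.

That gives us a fork. On path 1 we pair C9 with C2 and N6 with C8, as in `c1ccc([N-:6][N+:4]#[CH:9])cc1.C[C:2]#[C:8]CO>>C[c:2]1[cH:9][n:4][n:6](-c2ccccc2)[c:8]1CO`. The product is `C[c:2]1[cH:9][n:4][n:6](-c2ccccc2)[c:8]1CO`, with the hydroxymethyl group on the ring carbon next to N6. On path 2 the pairing swaps: C9 goes to C8 and N6 goes to C2, as in `c1ccc([N-:6][N+:4]#[CH:9])cc1.C[C:2]#[C:8]CO>>C[c:2]1[n:6](-c2ccccc2)[n:4][cH:9][c:8]1CO`. The product is `C[c:2]1[c:8](CO)[cH:9][n:4][n:6]1-c1ccccc1`, with the methyl group on the ring carbon next to N6. We have the same atoms and the same two kinds of bond, one carbon-carbon and one carbon-nitrogen, in two different isomers.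

Three questions go on the board. How far apart are the reacting atoms at each saddle point? How high is each barrier? And where do the two transition states differ?

Before we read the structures, we fix our terms: by bond order is meant the Wiberg bond order in the IAO basis, by charge the IAO charge, at B3LYP-D3(BJ)/def2-SVP. Take path 1 and draw the two dashed lines between the molecules. The optimised structure has 2.18 Å for C9-C2 and 2.70 Å for N6-C8 at the transition state of path 1. Now path 2, where the dashed lines cross over. The reacting atoms form a ring of five atoms, and here we find 2.27 Å for C9-C8 and 2.57 Å for N6-C2 at the transition state of path 2. How far along do these two structures stand? The transition state is early in both paths.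

Now we need energies, and we need one convention for them: energies are given in electronic energy at ωB97M-V/def2-TZVP//B3LYP-D3(BJ)/def2-SVP in the gas phase and a barrier is counted from the separated molecules, unless something else is named. Both paths start from the same two molecules, and we put the two barriers side by side. Going from path 1 to path 2 raises the barrier in electronic energy above the separated molecules at ωB97M-V/def2-TZVP//B3LYP-D3(BJ)/def2-SVP in the gas phase by 2.0 kcal/mol, from 6.5 kcal/mol to 8.5 kcal/mol. Now the fork has its verdict: path 1 is favoured over path 2, of the paths computed.

Do the two products differ in energy? The reaction energy in electronic energy between the separate, relaxed molecules of the two sides at ωB97M-V/def2-TZVP//B3LYP-D3(BJ)/def2-SVP in the gas phase on path 1, -108.3 kcal/mol, and that on path 2, -108.8 kcal/mol, are about the same.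

Let us go through the transition states atom by atom, starting with the carbon that carries the hydrogen. At C9, the charge on C9 at the transition state of path 2, -0.13 e, is more negative than that at the transition state of path 1, -0.10 e. At N6, the atom with the phenyl ring, the charge on N6 at the transition state of path 1, -0.22 e, and that at the transition state of path 2, -0.20 e, are about the same. That leaves the two carbons of `C[C:2]#[C:8]CO` that carried the triple bond. On path 1 the calculation has a charge of -0.05 e on C2 at the transition state of path 1 and a charge of -0.04 e on C8. On path 2 the same pair of atoms carries a charge of -0.03 e on C2 at the transition state of path 2 and a charge of -0.11 e on C8.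

And how do the two barriers stand at the level of the geometries? The barrier in electronic energy above the separated molecules at B3LYP-D3(BJ)/def2-SVP in the gas phase on path 1, -0.7 kcal/mol, is lower than that on path 2, 4.8 kcal/mol.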